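In `C[C:2]#[N+:1][CH-:4]/[C:3](C)=[C:9](/c1ccncc1)[CH3:5]>>C/[CH:2]=[N:1]/[CH:4]=[C:3](/C)[C:9](c1ccncc1)=[CH2:5]`, which bonds have to be made and broken, and how far does the barrier depend on the kind of calculation?

Start with what has to change: H5-C2 has to be made and H5-C5 has to be broken. The step drawn here, read from left to right, is a [1,6] shift of hydrogen from a methyl group, cis to the dipole on the far carbon of the vinyl group, to the nitrile carbon of a C-vinyl nitrile ylide, giving a 2-azatriene. Now take the structures slowly. In the reactant `C[C:2]#[N+:1][CH-:4]/[C:3](C)=[C:9](\[CH3:5])c1ccncc1`, the dipole runs along C2, N1 and C4. C2 bears a methyl group and a triple bond to N1, N1 bears the formal positive charge, and C4, with one hydrogen, bears the formal negative charge. C4 is joined to C3, which bears a methyl group of its own and a double bond to C9. C9 carries a pyridine ring, attached through the ring carbon opposite the ring nitrogen, and also the methyl carbon C5, which holds H5. In the product `[CH2:5]=[C:9](/[C:3](C)=[CH:4]\[N:1]=[CH:2]\C)c1ccncc1`, the formal charges are gone. C2 bears the former H5 and keeps its methyl group, and its link to nitrogen is drawn as a double bond. C5-C9 rises to a double bond, leaving C5 as a methylene end. C3-C4 rises to a double bond, and C9-C3 drops to a single bond.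

The geometries come from B3LYP-D3(BJ)/def2-SVP; the barriers, electronic energies in the gas phase, count from the reactant at its lowest located minimum. At B3LYP/def2-SVP this step's barrier is 13.3 kcal/mol, at B3LYP-D3(BJ)/def2-SVP 11.7 kcal/mol: a move by -1.6 kcal/mol. The median move among 166 steps of its class computed alike is -1.9 kcal/mol; eight of ten of those steps lie between -3.2 kcal/mol and -0.7 kcal/mol: this step lies inside that span. For a next step computed alike, put the B3LYP-D3(BJ)/def2-SVP barrier at the B3LYP/def2-SVP barrier plus the class's median, allowance 1.3 kcal/mol: of the steps counted, eight of ten or more bear that out. This step's own two misses: 1.6 kcal/mol with nothing added, 0.3 kcal/mol with the median added (11.4 kcal/mol against 11.7 kcal/mol); the second is within the allowance. None of the 166 steps counted is this step.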